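Here is the problem as it is set. We have the step `[H]/[N:3]=[CH:1]/C=C.C[O:7][CH3:8]>>C=C[CH:1]([NH:3][CH3:8])[O:7]C`, in which `COC` adds across the carbon-nitrogen double bond of `[H]/N=C/C=C` to give one molecule, `C=CC(NC)OC`. We want the barrier and the reaction energy of this step. On the convention: energies are given in electronic energy at B3LYP-D3/TZVP in the gas phase, unless something else is named, and a barrier is counted from the separate reactants, each as the data set optimised it on its own. The RGD1 data set reports no path followed from this saddle point at a DFT level; it assigned the saddle point to this reaction with a trained classifier; the energies, at B3LYP-D3/TZVP, are the set's own, and the bond orders and charges are ours, at B3LYP-D3(BJ)/def2-SVP on the set's geometries.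

Let us read the drawings. In the reactants C1 and N3 share a double bond, C1 bears the vinyl group, and O7 of the ether bears two methyl groups, one of which is C8. In the product N3 bears C8, and C1 bears O7. So C8-N3 forms, O7-C1 forms, and C8-O7 breaks. C1-N3 drops to a single bond. The four reacting atoms C1, N3, C8 and O7 make a ring of four at the transition state. A methyl group has to be handed from oxygen to nitrogen inside that small ring.

What would one say about the height from the structures alone? The forecaster reasoned that the methyl transfer should be the weak point of this ring. It reasoned that a methyl group passed between two heteroatoms would want the two on opposite sides of the carbon, while the ring would force both onto one side, so that the overlap should be poor. The forecaster also judged that the uncharged ether oxygen would be a weak nucleophile toward the imine carbon. It thought that the vinyl group and the nitrogen lone pair could help somewhat, but that neither would make up for the small ring. A very high barrier was expected.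

For this step the calculation gives a 73.9 kcal/mol barrier in electronic energy at B3LYP-D3/TZVP in the gas phase (above the separate reactants, each as the data set optimised it on its own). On the height: the blind forecast of 57.0 kcal/mol for the barrier in electronic energy at B3LYP-D3/TZVP in the gas phase (above the separate reactants, each as the data set optimised it on its own) lies 16.9 kcal/mol under the calculated value.

Next, what does the ring look like at the saddle point? The forecaster expected the new bond to nitrogen to be long there. It expected the new bond from oxygen to the imine carbon to be the more advanced of the two, because it thought attack on that carbon would be easier than the same-side methyl transfer.

The geometry from the data set shows 2.24 Å for C8-N3 and 1.67 Å for O7-C1 and 1.99 Å for C8-O7 at the transition state. On the bond to nitrogen: the forecast of 2.12 Å for C8-N3 is 0.12 Å shorter than the calculated value and counts as a hit. On the bond from oxygen to the imine carbon: the forecast of 1.90 Å for O7-C1 is 0.23 Å longer than the calculated value.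

Distances are one reading, and bond orders are another, so we fix what we mean: bond orders are Wiberg bond orders in the IAO basis and charges are IAO charges, at B3LYP-D3(BJ)/def2-SVP on the data set's geometries. For the methyl carbon we find a bond order of 0.45 for C8-N3 at the transition state and a bond order of 0.45 for C8-O7. Side by side, the bond order of C8-N3 at the transition state, 0.45, is smaller than that of O7-C1, 0.59. The old double bond shows a bond order of 1.33 for C1-N3 at the transition state. As shares of each bond's change: C8-N3 stands at 44% of its change in bond order, O7-C1 stands at 64% of its change in bond order, and C8-O7 stands at 55% of its change in bond order. Averaged, the three forming and breaking bonds have made 54% of their change in bond order on average, and the saddle point is central.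

Where does the charge sit in the ring? The calculation gives a charge of -0.56 e on N3 at the transition state and a charge of 0.16 e on C1, and on the other two ring atoms a charge of -0.37 e on O7 and a charge of -0.22 e on C8.

What remains is the balance between the two sides. The drawings trade one pi bond and one sigma bond for two sigma bonds. For that trade the calculation gives a reaction energy of -14.1 kcal/mol in electronic energy at B3LYP-D3/TZVP in the gas phase (between the molecules of the two sides, each as the data set optimised it on its own). For the way back it gives a reverse barrier of 87.9 kcal/mol in electronic energy at B3LYP-D3/TZVP in the gas phase (above the product as the data set optimised it on its own).

Answer: a barrier of 73.9 kcal/mol in electronic energy at B3LYP-D3/TZVP in the gas phase (above the separate reactants, each as the data set optimised it on its own); a reaction energy of -14.1 kcal/mol in electronic energy at B3LYP-D3/TZVP in the gas phase (between the molecules of the two sides, each as the data set optimised it on its own).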